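In `O=[C:8]1[O:4][CH2:3][CH:5]=[CH:6][C@H:1]1c1ccccn1>>O=[C:8]=[O:4].c1ccc(/[CH:1]=[CH:6]/[CH:5]=[CH2:3])nc1`, the bonds C1-C8 and C3-O4 have to break.

The step drawn here, read from left to right, is a retro-hetero-Diels-Alder loss of carbon dioxide from a 3,6-dihydro-2-pyranone to a diene.

What is the reactant? It is a six-membered ring of C8, O4, C3, C5, C6 and C1. C8 is the carbonyl carbon of a cyclic ester, with O4 as its ring oxygen. C3 is a methylene group between O4 and C5, and C5 and C6 share the ring's double bond. C1 is a stereocentre bonded to C6 and C8; it carries one hydrogen and a pyridine ring, joined through the carbon next to the pyridine nitrogen.

Which atoms make up the small molecule? C8, O4 and the carbonyl oxygen are its three atoms, and O4-C8 rises to a double bond.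

What becomes of the other four ring atoms? C1, C6, C5 and C3 make up the open chain of the diene. C1-C6 rises to a double bond, as does C5-C3, and C6-C5 drops to a single bond.

What does the product carry at the ends of that chain? The C1-C6 double bond is drawn trans, with the pyridine ring on C1, and C3 is the methylene end. The stereocentre at C1 is gone.

No structure was relaxed in a solvent model: each such model acts on the gas-phase geometries as they are; every barrier here is an electronic energy at B3LYP-D3(BJ)/def2-SVP; as its zero a barrier has the reactant at its lowest located minimum. This step's barrier is 36.6 kcal/mol in the gas phase and 36.1 kcal/mol in a conductor-like polarizable continuum model of toluene; that makes a shift of -0.5 kcal/mol. Across the 493 steps counted in this class, a median shift of -1.2 kcal/mol is found, and a span of -2.2 kcal/mol to -0.4 kcal/mol for eight of ten; this step, itself counted, lies within that span. If a further step of this class is in question, take 1.2 kcal/mol off the value in the gas phase, and the result estimates that step's barrier in the conductor-like model of toluene; that estimate has a margin of 1.0 kcal/mol (so far does the span reach from its median); no error of a continuum model is in that margin, only the spread of the shift; the margin of this class is larger than half of its median shift (1.0 kcal/mol against 1.2 kcal/mol): in eight of ten counted steps the barrier shifts the same way, by -2.2 kcal/mol at one end and -0.4 kcal/mol at the other. Worked through for this step, 36.6 kcal/mol less 1.2 kcal/mol equals 35.4 kcal/mol, beside 36.1 kcal/mol computed in the conductor-like model of toluene, so that 0.7 kcal/mol lies between the two, inside the margin; the barrier in the gas phase, left as it is, lies 0.5 kcal/mol from the value computed in the conductor-like model of toluene: nearer than the rule's estimate.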